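How far can a group hanging on the methylene next to an alkyne carbon move the barrier when that alkyne meets an azide? Let us draw one member on the board: `C=CC[N:4]=[N+:5]=[N-:3].CCOC[C:9]#[CH:7]>>C=CC[n:4]1[n:5][n:3][cH:7][c:9]1COCC`. The azide, `C=CCN=[N+]=[N-]`, is common to all seven members, and the partner in this drawing is `C#CCOCC`.

We walk through the labels. N4 is the azide nitrogen that carries the chain with the terminal double bond, N5 is the central nitrogen with its formal positive charge, and N3 is the terminal nitrogen with the formal negative charge. On the alkyne, C7 carries the hydrogen and C9 carries the methylene. Two bonds form, N4-C9 and N3-C7, and none breaks as drawn. The product, `C=CC[n:4]1[n:5][n:3][cH:7][c:9]1COCC`, holds a ring of five atoms, three nitrogens and two carbons, with the azide's chain on N4 and the methylene on the neighbouring C9.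

What differs from member to member? The azide stays, the reacting atoms stay, and the variation sits on that methylene, one atom out from C9. Let us sort the partners as drawn. Three attach the methylene to an oxygen: the ethoxy partner already on the board, the trifluoromethoxy partner `C#CCOC(F)(F)F` and the methoxycarbonyloxy partner `C#CCOC(=O)OC`. Two attach it to a carbon in a ring of five atoms: the 3-furyl partner `C#CCc1ccoc1` and the oxazol-2-yl partner `C#CCc1ncco1`, whose attached ring carbon lies between the ring nitrogen and the ring oxygen. In the trifluoromethyl partner `C#CCC(F)(F)F` the methylene bears a carbon with three fluorines, and in the methoxymethyl partner `C#CCCOC` a second methylene stands between the first one and the oxygen.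

How high is the climb for each of them? One line goes in the corner of the board: the setting, unless another is named: electronic energy, ωB97M-V/def2-TZVP//B3LYP-D3(BJ)/def2-SVP, the gas phase, with a barrier measured from the separated molecules.

We put two partners side by side, and in the calculation the barrier in electronic energy above the separated molecules at ωB97M-V/def2-TZVP//B3LYP-D3(BJ)/def2-SVP in the gas phase for the trifluoromethoxy member, 16.0 kcal/mol, and that for the methoxycarbonyloxy member, 16.2 kcal/mol, are about the same. Next to them we write the oxazol-2-yl partner, with a barrier for the oxazol-2-yl member of 16.5 kcal/mol in electronic energy above the separated molecules at ωB97M-V/def2-TZVP//B3LYP-D3(BJ)/def2-SVP in the gas phase. Then we pair two more, and the barrier in electronic energy above the separated molecules at ωB97M-V/def2-TZVP//B3LYP-D3(BJ)/def2-SVP in the gas phase for the ethoxy member, 17.3 kcal/mol, and that for the 3-furyl member, 17.7 kcal/mol, are about the same. One pair remains, where the barrier in electronic energy above the separated molecules at ωB97M-V/def2-TZVP//B3LYP-D3(BJ)/def2-SVP in the gas phase for the trifluoromethyl member, 18.3 kcal/mol, is lower than that for the methoxymethyl member, 19.8 kcal/mol. Over all seven we have a range of 3.8 kcal/mol between the lowest and the highest value of the barrier in electronic energy above the separated molecules at ωB97M-V/def2-TZVP//B3LYP-D3(BJ)/def2-SVP in the gas phase in the series.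

Now we look at the transition state itself. Where do the two new bonds stand there? The charges are IAO charges and the bond orders are of Wiberg's kind, in the IAO basis, at B3LYP-D3(BJ)/def2-SVP. The transition state is early in all seven members. N3-C7 and N4-C9 are about equally far along at the transition state of the ethoxy member, and on average the two forming bonds stand at 22% of their change in bond order at the transition state of the ethoxy member.

How evenly do the two bonds change across the partners? The three partners with oxygen on the methylene give a synchronicity of 0.98 at the transition state of the ethoxy member, a synchronicity of 0.95 at the transition state of the trifluoromethoxy member and a synchronicity of 0.92 at the transition state of the methoxycarbonyloxy member. The two ring partners give a synchronicity of 0.93 at the transition state of the 3-furyl member and a synchronicity of 0.96 at the transition state of the oxazol-2-yl member. The remaining pair gives a synchronicity of 0.96 at the transition state of the trifluoromethyl member and a synchronicity of 0.93 at the transition state of the methoxymethyl member.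

What about a distance? We keep our grouping and take the bond to the carbon that carries the methylene. The oxygen-linked partners have N4-C9 measuring 2.18 Å at the transition state of the ethoxy member, N4-C9 measuring 2.21 Å at the transition state of the trifluoromethoxy member and N4-C9 measuring 2.24 Å at the transition state of the methoxycarbonyloxy member. The ring partners have N4-C9 measuring 2.21 Å at the transition state of the 3-furyl member and N4-C9 measuring 2.19 Å at the transition state of the oxazol-2-yl member. The remaining pair has N4-C9 measuring 2.20 Å at the transition state of the trifluoromethyl member and N4-C9 measuring 2.23 Å at the transition state of the methoxymethyl member.

And what charge does that same alkyne carbon hold? The oxygen-linked partners show a charge of -0.04 e on C9 at the transition state of the ethoxy member, a charge of -0.04 e on C9 at the transition state of the trifluoromethoxy member and a charge of -0.02 e on C9 at the transition state of the methoxycarbonyloxy member. The ring partners show a charge of 0.00 e on C9 at the transition state of the 3-furyl member and a charge of -0.01 e on C9 at the transition state of the oxazol-2-yl member. The remaining pair shows a charge of -0.02 e on C9 at the transition state of the trifluoromethyl member and a charge of 0.00 e on C9 at the transition state of the methoxymethyl member.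

Now we leave the transition state and write down the reaction energies, one partner at a time. The methoxycarbonyloxy partner comes to a reaction energy of -79.2 kcal/mol in electronic energy between the separate, relaxed molecules of the two sides at ωB97M-V/def2-TZVP//B3LYP-D3(BJ)/def2-SVP in the gas phase for the methoxycarbonyloxy member. Beneath it the computed entry is a reaction energy of -78.4 kcal/mol in electronic energy between the separate, relaxed molecules of the two sides at ωB97M-V/def2-TZVP//B3LYP-D3(BJ)/def2-SVP in the gas phase for the trifluoromethoxy member. The oxazol-2-yl partner has a reaction energy of -78.1 kcal/mol in electronic energy between the separate, relaxed molecules of the two sides at ωB97M-V/def2-TZVP//B3LYP-D3(BJ)/def2-SVP in the gas phase for the oxazol-2-yl member. The ethoxy partner stands at a reaction energy of -77.9 kcal/mol in electronic energy between the separate, relaxed molecules of the two sides at ωB97M-V/def2-TZVP//B3LYP-D3(BJ)/def2-SVP in the gas phase for the ethoxy member. We add a reaction energy of -77.3 kcal/mol in electronic energy between the separate, relaxed molecules of the two sides at ωB97M-V/def2-TZVP//B3LYP-D3(BJ)/def2-SVP in the gas phase for the 3-furyl member. Next on the board goes a reaction energy of -76.4 kcal/mol in electronic energy between the separate, relaxed molecules of the two sides at ωB97M-V/def2-TZVP//B3LYP-D3(BJ)/def2-SVP in the gas phase for the trifluoromethyl member. Then comes a reaction energy of -74.9 kcal/mol in electronic energy between the separate, relaxed molecules of the two sides at ωB97M-V/def2-TZVP//B3LYP-D3(BJ)/def2-SVP in the gas phase for the methoxymethyl member.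

Does the reaction energy go along with the barrier here?

Among the seven members, in every pair that differs in both, the lower barrier in electronic energy above the separated molecules at ωB97M-V/def2-TZVP//B3LYP-D3(BJ)/def2-SVP in the gas phase goes with the lower reaction energy between the separate, relaxed molecules of the two sides; in two further pairs the barrier differs though the reaction energy does not.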